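`C=C(C)/[N:7]=[CH:6]/C`

N7-H6 has to be made and C6-H6 has to be broken, and you can find both in the step as drawn: `C=C(C)/[N:7]=[CH:6]/C>>C=C(C)/[NH+:7]=[C-:6]/C`. A class here gathers steps in which the same bonds change; in this step a hydrogen-nitrogen bond forms and a carbon-hydrogen bond breaks; its fellow members are steps that start from one molecule, from two public data sets, recomputed here. The class takes in which changing bonds share an atom and leaves out all else in a structure; in size the members go up to 9 non-hydrogen atoms. What are you looking at in the reactant, `C=C(C)/[N:7]=[CH:6]/C`? It is an imine with five carbons and one nitrogen, N7. What sits at the reacting atoms? N7 carries a double bond to C6 and a single bond to an isopropenyl group, whose attached carbon bears a methyl group and a methylene end. C6 carries that double bond, a methyl group and the hydrogen H6. Neither atom has a formal charge, and N7 has no hydrogen. Which atom do the two changing bonds share? It is H6, which passes from C6 to N7, two atoms bonded directly to each other. Reactant and product are therefore isomers. What is new in the product, `C=C(C)/[NH+:7]=[C-:6]/C`? Count the bonds at N7: the double bond to C6, the single bond to the isopropenyl carbon and the new N7-H6 bond, and with them a formal positive charge. C6, with C6-H6 lost, has two neighbours, N7 and its methyl group, and bears a formal negative charge. Both barriers are electronic energies in the gas phase, counted from the minimum at the reactant end of the path, on geometries from B3LYP-D3(BJ)/def2-SVP. At M06-2X/def2-TZVP this step's barrier is 89.8 kcal/mol, at ωB97M-V/def2-TZVP 88.1 kcal/mol: a move by -1.7 kcal/mol. That move has a median of -1.2 kcal/mol in its class (223 steps computed alike) and runs from -2.5 kcal/mol to 0.0 kcal/mol in eight of ten: this step lies inside that span. The class's median move, -1.2 kcal/mol, is smaller than the allowance, so it is the allowance that counts; what carries over to a next step computed alike is the barrier at M06-2X/def2-TZVP plus the class's median, with an allowance of 1.3 kcal/mol, as an estimate of the barrier at ωB97M-V/def2-TZVP: in the class itself that held for eight of ten or more of the steps. Taken as it is, this step's barrier at M06-2X/def2-TZVP misses the one at ωB97M-V/def2-TZVP by 1.7 kcal/mol; adding the median gives 88.6 kcal/mol and leaves 0.5 kcal/mol: within the allowance. This step belongs to the 223 steps counted.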